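Notes to self on one step. Reading `C/[CH:5]=[N:4]/[C:3](N)=[CH2:8]>>C[CH:5]1[N:4]=[C:3](N)[CH2:8]1` as drawn: C3 carries an amino group, C5 carries a methyl group and one hydrogen, C8 is a methylene end, and N4 bears no hydrogen. A carbon-carbon bond forms, a carbon-nitrogen single bond becomes a double bond, a carbon-carbon double bond becomes a single bond and a carbon-nitrogen double bond becomes a single bond: this step and the other members of its class, steps that start from one molecule, taken from a public data set and computed anew, share this pattern of bonds. Of a structure only the changing bonds, and which of them have an atom in common, decide on membership; 10 non-hydrogen atoms is the largest member's size. The reactant is an open chain with two double bonds, C3-C8 and C5-N4, joined through the single bond C3-N4, so the four reacting atoms run in a row from the methylene end C8 to C5. The two ends of that row are the atoms that join: the C5-C8 bond forms. No bond breaks; the other three only change order. C3-C8 drops to a single bond, C5-N4 drops to a single bond, and C3-N4 rises to a double bond. At the saddle point the reacting atoms form a ring of four atoms. The product is a four-membered ring, closed by the new bond: C5 is now a ring carbon bearing the methyl group and one hydrogen, C3 a ring carbon bearing the amino group, and C8 a ring methylene. Geometries from B3LYP-D3(BJ)/def2-SVP; on them electronic energies in the gas phase, barriers from the minimum at the reactant end of the path. The barrier of this step: 34.2 kcal/mol at M06-2X/def2-TZVP; 32.9 kcal/mol at ωB97M-V/def2-TZVP; the move, -1.3 kcal/mol. The 289 steps of its class computed alike show -2.1 kcal/mol in the median for that change, eight of ten between -2.8 kcal/mol and -1.5 kcal/mol: this step lies over the upper end of that span. The barrier at ωB97M-V/def2-TZVP of a next step computed alike is estimated by its barrier at M06-2X/def2-TZVP with the class's median added, give or take 0.7 kcal/mol: in the class itself that held for eight of ten or more of the steps. This step's own barriers, 34.2 kcal/mol at M06-2X/def2-TZVP and 32.9 kcal/mol at ωB97M-V/def2-TZVP, differ by 1.3 kcal/mol; once the median is added the distance is 0.8 kcal/mol (the sum: 32.1 kcal/mol): outside the allowance. This step belongs to the 289 steps counted.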